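I start with what is drawn: `CC(=O)[CH:6]=[N+:8]=[N-:7].CCC/[CH:1]=[CH:2]/C>>CCC[C@H:1]1[N:7]=[N:8][C@@H:6](C(C)=O)[C@@H:2]1C`. The diazo partner is `CC(=O)[CH:6]=[N+:8]=[N-:7]`. An acetyl group sits on C6. N8 stands between C6 and the terminal N7. The other partner is the trans alkene `CCC/[CH:1]=[CH:2]/C`. C1 bears a propyl group and C2 bears a methyl group.

Now the fork. C6 and N7 are the two ends of a three-atom chain. C1 and C2 are the two ends of a double bond. A ring of five atoms must close, and the ends can pair in two ways. In path 2 and path 1, C6-C2 forms and N7-C1 forms in the same step. In path 3 and path 4, C6-C1 forms and N7-C2 forms in the same step. In each of the four, C6-N8 drops to a single bond and C1-C2 drops to a single bond.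

Each pairing comes in two configurations. I write the four products down. Path 2 gives `CCC[C@H]1N=N[C@@H](C(C)=O)[C@@H]1C`. Path 3 gives `CCC[C@H]1[C@H](C)N=N[C@@H]1C(C)=O`. Path 1 gives `CCC[C@@H]1N=N[C@@H](C(C)=O)[C@H]1C`. Path 4 gives `CCC[C@H]1[C@H](C)N=N[C@H]1C(C)=O`.

What should a reader of these structures think? The forecaster reasoned that bonding at C6 would matter most, with the acetyl group sitting there. It thought that C6 would prefer C2 with its methyl over C1 with its propyl. It judged that path 2 and path 1 would have the better pairing. It reasoned that an acetyl anti to the alkyl group on the carbon it bonds to should do better than a syn approach. The forecaster expected that path 2 would sit lowest, with C6 on C2 and the acetyl anti to the methyl. It expected that path 3 would come a bit above, with C6 on C1 and the acetyl anti to the propyl. It expected that path 1 would come next, and it reasoned that a syn acetyl on the methyl carbon would weigh more than the swap of carbons. It expected that path 4 would have the highest barrier, with the propyl carbon and a syn acetyl combined.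

The level is ωB97M-V/def2-TZVP//B3LYP-D3(BJ)/def2-SVP in the gas phase, the energies are given in electronic energy and a barrier is counted from the separated molecules, unless something else is named. The blind forecast that the barriers would rise in the order path 2, path 3, path 1 and path 4 stays open: the calculation does not settle it: in rising order of the barrier in electronic energy above the separated molecules at ωB97M-V/def2-TZVP//B3LYP-D3(BJ)/def2-SVP in the gas phase: path 3, 20.0 kcal/mol, and path 2, 20.2 kcal/mol, and path 4, 20.5 kcal/mol, and path 1, 20.7 kcal/mol, about the same.

I put path 2 and path 3 side by side: the barrier in electronic energy above the separated molecules at ωB97M-V/def2-TZVP//B3LYP-D3(BJ)/def2-SVP in the gas phase of path 3 and that of path 2 lie 0.2 kcal/mol apart, which counts as about the same. Path 3 and path 2 lie too close to name a winner. Next I set path 4 beside path 3. The barrier in electronic energy above the separated molecules at ωB97M-V/def2-TZVP//B3LYP-D3(BJ)/def2-SVP in the gas phase of path 3 and that of path 4 lie 0.5 kcal/mol apart, which counts as about the same. Then path 1 goes beside path 3. The barrier in electronic energy above the separated molecules at ωB97M-V/def2-TZVP//B3LYP-D3(BJ)/def2-SVP in the gas phase of path 3 and that of path 1 lie 0.7 kcal/mol apart, which counts as about the same. Across the four I note a range of 0.7 kcal/mol between the lowest and the highest value of the barrier in electronic energy above the separated molecules at ωB97M-V/def2-TZVP//B3LYP-D3(BJ)/def2-SVP in the gas phase in the series.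

I go to the transition states now. At each one the reacting atoms form a ring of five atoms, and the acetyl group on C6 is s-trans. How far have the bonds come? The charges are IAO charges and the bond orders are of Wiberg's kind, in the IAO basis, at B3LYP-D3(BJ)/def2-SVP. The transition state is early in all four paths. I take the paths in turn. On average the two forming bonds stand at 35% of their change in bond order at the transition state of path 2, and on average the two forming bonds stand at 35% of their change in bond order at the transition state of path 3. On average the two forming bonds stand at 36% of their change in bond order at the transition state of path 1, and on average the two forming bonds stand at 36% of their change in bond order at the transition state of path 4.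

I check the two forming bonds against each other. At the transition state of path 2, N7-C1 and C6-C2 are about equally far along, and at the transition state of path 3, C6-C1 and N7-C2 are about equally far along. At the transition state of path 1, N7-C1 and C6-C2 are about equally far along, and N7-C2 and C6-C1 are about equally far along at the transition state of path 4. I write the synchronicity beside that. I note a synchronicity of 1.00 at the transition state of path 2 and a synchronicity of 1.00 at the transition state of path 3. Beside them stand a synchronicity of 0.99 at the transition state of path 1 and a synchronicity of 0.99 at the transition state of path 4.

Charges come next, one atom at a time. The calculation has -0.17 e on C6 at the transition state of path 2 and -0.17 e on C6 at the transition state of path 3. It has -0.18 e on C6 at the transition state of path 1 and -0.18 e on C6 at the transition state of path 4. I move to the terminal nitrogen. I note -0.08 e on N7 at the transition state of path 2 and -0.08 e on N7 at the transition state of path 3. I also note -0.08 e on N7 at the transition state of path 1 and -0.08 e on N7 at the transition state of path 4.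

Now the products. In rising order of the reaction energy in electronic energy between the separate, relaxed molecules of the two sides at ωB97M-V/def2-TZVP//B3LYP-D3(BJ)/def2-SVP in the gas phase: path 3, -33.9 kcal/mol, and path 2, -33.5 kcal/mol, about the same; path 1, -31.7 kcal/mol, and path 4, -31.5 kcal/mol, about the same.

One last set of barriers remains. Path 2 has a barrier of 16.3 kcal/mol in electronic energy above the separated molecules at B3LYP-D3(BJ)/def2-SVP in the gas phase on path 2. Path 3 has a barrier of 16.1 kcal/mol in electronic energy above the separated molecules at B3LYP-D3(BJ)/def2-SVP in the gas phase on path 3. Path 1 has a barrier of 16.6 kcal/mol in electronic energy above the separated molecules at B3LYP-D3(BJ)/def2-SVP in the gas phase on path 1. Path 4 has a barrier of 16.4 kcal/mol in electronic energy above the separated molecules at B3LYP-D3(BJ)/def2-SVP in the gas phase on path 4.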